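Bonds to make and break in `C[C:5]1(C)CC(=O)[C:9](N)=[C:7]1[OH:1]>>[H]/[O+:1]=[C-:7]\[C:9]1(N)C(=O)C[C:5]1(C)C`: C5-C9 forms and C5-C7 breaks. C7-O1 rises to a double bond and C7-C9 drops to a single bond in the same step.

Reading the drawing: the reactant has a five-membered ring. C5 carries the two methyl groups, C7 carries the hydroxyl group with O1, C9 carries the amino group, and the ring double bond joins C7 and C9. A methylene carbon and the ketone carbon complete the ring between C5 and C9. The product has a four-membered ring instead, made of C9, the ketone carbon, the methylene carbon and C5. C7 stands outside that ring, bound to C9 and O1, with a formal minus charge on C7 and a formal plus charge on O1, which keeps its hydrogen. So the ring has contracted by one atom, and C7 has become a side arm on C9. At the saddle point, C5, C7 and C9 form a three-membered ring, and C7-O1 lies outside it.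

The saddle point and the minima on both sides were optimised at B3LYP-D3(BJ)/def2-SVP in gas phase. Every other level in these notes is a single point on those geometries.

Open questions: how high is the saddle point above the reactant? What separates the two ends of the path? And how far does each number differ from one level to the next?

Now the energies. Barriers are counted from the minimum at the reactant end of the path; unless something else is named they are given in electronic energy, in the gas phase, at B3LYP-D3(BJ)/def2-SVP. In the calculation, this step has a barrier in electronic energy above the minimum at the reactant end of the path at B3LYP-D3(BJ)/def2-SVP in the gas phase that comes to 90.2 kcal/mol. Its two ends are separated by a reaction energy in electronic energy between the minima at the two ends of the path at B3LYP-D3(BJ)/def2-SVP in the gas phase that comes to 73.0 kcal/mol.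

The next level keeps the basis set and leaves out the dispersion term. Here the saddle point comes with a barrier in electronic energy above the minimum at the reactant end of the path at B3LYP/def2-SVP//B3LYP-D3(BJ)/def2-SVP in the gas phase that comes to 91.3 kcal/mol. The two ends are separated by a reaction energy in electronic energy between the minima at the two ends of the path at B3LYP/def2-SVP//B3LYP-D3(BJ)/def2-SVP in the gas phase that comes to 74.0 kcal/mol. What does the dispersion term do to the barrier? At B3LYP-D3(BJ)/def2-SVP, in electronic energy, the D3(BJ) dispersion term lowers the barrier, counted from the minimum at the reactant end of the path, by 1.1 kcal/mol.

Then on to the next level, again a single point. How high is the saddle point there? The calculation finds a barrier in electronic energy above the minimum at the reactant end of the path at M06-2X/def2-TZVP//B3LYP-D3(BJ)/def2-SVP in the gas phase that comes to 89.3 kcal/mol. For the two ends of the path, there is a reaction energy in electronic energy between the minima at the two ends of the path at M06-2X/def2-TZVP//B3LYP-D3(BJ)/def2-SVP in the gas phase that comes to 73.0 kcal/mol. And the shift against the geometry's own level? In electronic energy in the gas phase, the change from B3LYP-D3(BJ)/def2-SVP to M06-2X/def2-TZVP//B3LYP-D3(BJ)/def2-SVP moves the barrier, counted from the minimum at the reactant end of the path, by 1.0 kcal/mol, which counts as about the same.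

Last comes one more level, a single point as well. Same questions. The saddle point stands at a barrier in electronic energy above the minimum at the reactant end of the path at ωB97M-V/def2-TZVP//B3LYP-D3(BJ)/def2-SVP in the gas phase that comes to 88.4 kcal/mol. The two ends are separated by a reaction energy in electronic energy between the minima at the two ends of the path at ωB97M-V/def2-TZVP//B3LYP-D3(BJ)/def2-SVP in the gas phase that comes to 70.5 kcal/mol. And the shift once more: in electronic energy in the gas phase, the change from B3LYP-D3(BJ)/def2-SVP to ωB97M-V/def2-TZVP//B3LYP-D3(BJ)/def2-SVP lowers the barrier, counted from the minimum at the reactant end of the path, by 1.9 kcal/mol.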